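In `COC(=O)[C@H]1[C@@H](C(F)(F)F)[C@H:3]2[CH:1]=[CH:6][C@@H:9]1[C:8](=O)[O:5]2>>O=[C:8]=[O:5].COC(=O)[C@H]1[C@@H](C(F)(F)F)[CH:3]=[CH:1][CH:6]=[CH:9]1` the bonds that have to break are C9-C8 and C3-O5. The step drawn here, read from left to right, is a retro-Diels-Alder loss of carbon dioxide from the bicyclic adduct of a 2-pyrone and an alkene.

The reactant, `COC(=O)[C@H]1[C@@H](C(F)(F)F)[C@H:3]2[CH:1]=[CH:6][C@@H:9]1[C:8](=O)[O:5]2`, is built on a six-membered carbocycle with a two-atom bridge spanning it. Going round the carbocycle from C3: C3, then C1 and C6 joined by the drawn double bond, then C9, then a carbon bearing the methyl ester group, then a carbon bearing the trifluoromethyl group, which closes back to C3. The bridge runs from C9 through the carbonyl carbon C8 to the ring oxygen O5 and on to C3. C3 and C9 are the bridgeheads, and each bears one hydrogen. C8 holds its carbonyl oxygen as well as O5.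

The bridge leaves as carbon dioxide, `O=[C:8]=[O:5]`: O5-C8 rises to a double bond, and C8 ends up with two double bonds to oxygen. The carbocycle stays behind as `COC(=O)[C@@H]1[CH:9]=[CH:6][CH:1]=[CH:3][C@@H]1C(F)(F)F`. In it C1-C3 rises to a double bond, C9-C6 rises to a double bond, and C6-C1 drops to a single bond between them. C3, C1, C6 and C9 now make up a conjugated diene, and C3 and C9 each bear one hydrogen on a double-bonded carbon.

The geometries come from B3LYP-D3(BJ)/def2-SVP; the barriers, electronic energies in the gas phase, count from the reactant at its lowest located minimum. The barrier of this step: 32.9 kcal/mol at B3LYP-D3(BJ)/def2-SVP; 39.8 kcal/mol at ωB97M-V/def2-TZVP; the move, +6.9 kcal/mol. Among the 244 steps of its class computed alike the median move is +6.9 kcal/mol; between +6.3 kcal/mol and +7.3 kcal/mol lie eight of ten: this step lies inside that span. What carries over to a next step computed alike is the barrier at B3LYP-D3(BJ)/def2-SVP plus the class's median, with an allowance of 0.6 kcal/mol, as an estimate of the barrier at ωB97M-V/def2-TZVP: in the class itself that held for eight of ten or more of the steps. This step's own barriers, 32.9 kcal/mol at B3LYP-D3(BJ)/def2-SVP and 39.8 kcal/mol at ωB97M-V/def2-TZVP, differ by 6.9 kcal/mol; once the median is added the distance is 0.0 kcal/mol (the sum: 39.8 kcal/mol): within the allowance. The 244 steps counted include this step.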